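The forecaster reasoned from one feature at the outset: an azo bridge spanning two ring carbons. What exactly is drawn? The step, as drawn, runs `c1ccc(C[C@@H]2C[C@@H:2]3[CH:9]=[N:6][C@H:3]2[N:8]=[N:1]3)cc1>>c1ccc(C[C@@H]2C[CH:2]=[CH:9][N:6]=[CH:3]2)cc1.[N:1]#[N:8]`. The step drawn here, read from left to right, is a retro-Diels-Alder loss of dinitrogen from the bridged adduct of an azine and an alkene or allene.

Reading the reactant comes next. N1 and N8 share a double bond, N1 sits on C2 and N8 sits on C3. A second bridge joins C2 to C3 through C9 and N6, and it carries the imine double bond N6-C9. The third bridge consists of two saturated carbons, one of them bearing the benzyl group. Two bonds break, C2-N1 and N8-C3, in the same step. N1-N8 ends as the triple bond of dinitrogen, C2-C9 rises to a double bond, C3-N6 rises to a double bond, and N6-C9 drops to a single bond. What remains is a six-membered ring.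

What could be said from the drawing alone? The forecaster reasoned that the new triple bond and the conjugation in the ring should put the products very far below the reactant. It concluded that the saddle point should come early, with both breaking bonds stretched and neither yet severed. Would the two bonds stretch alike? The forecaster argued that developing conjugation through C9 should ease the loss of bonding at C2. It expected less such help for C3 beside N6. The forecaster concluded that C2-N1 should stretch further than N8-C3. The imine should also matter for the height of the climb. The forecaster reasoned that an imine in the opposite bridge should make the loss of dinitrogen easier than in a saturated bicycle, and it guessed a figure for the barrier from that comparison.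

Any claim about stretching needs a starting point. The calculation begins from C2-N1 measuring 1.51 Å at the reactant end of the path and N8-C3 measuring 1.51 Å. Is the saddle point a true one? The optimised structure has a single imaginary frequency of 510i cm-1. How is that motion shared? C2-N1 makes up 56% of the stretching of the two breaking bonds in the imaginary mode, and N8-C3 makes up 44% of the stretching of the two breaking bonds in the imaginary mode.

How far have the bonds stretched at that point? The structure has C2-N1 measuring 1.85 Å at the transition state. The forecast of 2.12 Å for C2-N1 proved 0.27 Å too long. Its partner comes next, with N8-C3 measuring 1.79 Å. The forecast of 2.02 Å for N8-C3 proved 0.23 Å too long. C2-N1 at the transition state, 1.85 Å, is longer than N8-C3, 1.79 Å.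

Lengths alone leave the question of bonding open. For bond orders and charges, the charges are IAO charges and the bond orders are of Wiberg's kind, in the IAO basis, at B3LYP-D3(BJ)/def2-SVP. The saddle point has a bond order of 0.56 for C2-N1 at the transition state and a bond order of 0.59 for N8-C3. What of the bonds that stay? There the structure has a bond order of 1.26 for C2-C9, a bond order of 1.27 for C3-N6 and a bond order of 1.57 for N6-C9, and the departing pair has a bond order of 2.33 for N1-N8.

Has charge collected on the nitrogens? The calculation sets -0.10 e on N1 at the reactant end of the path beside -0.07 e on N1 at the transition state. For the other nitrogen it sets -0.11 e on N8 at the reactant end of the path beside -0.07 e on N8 at the transition state.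

How far along the path does all this stand? C2-N1 stands at 40% of its change in bond order, and N8-C3 stands at 37% of its change in bond order. The two breaking bonds have made 38% of their change in bond order on average. C2-N1 and N8-C3 are about equally far along at the transition state, with a synchronicity of 0.96 at the transition state. The blind forecast that the transition state would be early holds: the saddle point is early. Is a second stage hidden on the way? The path has a single stage.

Two questions of energy remain. For these, energies are given in free energy (harmonic, 1 atm) at B3LYP-D3(BJ)/def2-TZVP//B3LYP-D3(BJ)/def2-SVP in the gas phase and a barrier is counted from the reactant at its lowest located minimum, unless something else is named. Where do the products lie? Between the two sides the calculation finds a -51.0 kcal/mol reaction energy between the separate, relaxed molecules of the two sides, in free energy (harmonic, 1 atm) at B3LYP-D3(BJ)/def2-TZVP//B3LYP-D3(BJ)/def2-SVP in the gas phase. And how high is the saddle point? The climb comes out as a barrier of 5.9 kcal/mol above the reactant at its lowest located minimum, in free energy (harmonic, 1 atm) at B3LYP-D3(BJ)/def2-TZVP//B3LYP-D3(BJ)/def2-SVP in the gas phase. The blind forecast of 26.0 kcal/mol for the barrier in free energy (harmonic, 1 atm) above the reactant at its lowest located minimum at B3LYP-D3(BJ)/def2-TZVP//B3LYP-D3(BJ)/def2-SVP in the gas phase proved 20.1 kcal/mol too high.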